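Bonds to make and break, reading the labels in `C[C:7]#[N+:8][C-:9](c1ccc([N+](=O)[O-])cc1)[CH:3]=[CH2:4]>>C[C:7]1=[N:8][C:9](c2ccc([N+](=O)[O-])cc2)=[CH:3][CH2:4]1`: C7-C4 is the one to make, and C9-C3, C7-N8 and C3-C4 change order in the same step. All three of those stay bonds in the product. As drawn, from left to right, this step is a 1,5-electrocyclisation of a C-vinyl nitrile ylide.

Start with the reactant, `[CH2:4]=[CH:3][C-:9]([N+:8]#[C:7]C)c1ccc([N+](=O)[O-])cc1`. A methyl group stands on C7, and C7 is triple-bonded to N8, which is bonded to C9. N8 carries the formal plus charge and C9 the formal minus charge. C9 has three neighbours and no hydrogen: N8, C3 and a phenyl ring with a nitro group para to C9. C3 bears one hydrogen and is double-bonded to C4. C4 is a methylene end with two hydrogens. Read along the chain, the reacting atoms are C7, N8, C9, C3 and C4, with C7 and C4 as the two ends.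

Now the changes. The methylene end C4 bonds to C7, and this new C7-C4 bond closes the chain. C7-N8 drops to a double bond. C3-C4 drops to a single bond. C9-C3 rises to a double bond. The formal charges on N8 and C9 are gone, and the nitro group keeps its own pair.

The product, `C[C:7]1=[N:8][C:9](c2ccc([N+](=O)[O-])cc2)=[CH:3][CH2:4]1`, has a new five-membered ring with one nitrogen in it, and C4 is now a ring methylene between C3 and C7. The methyl group on C7 and the nitrophenyl group on C9 stand outside the ring, and every hydrogen stays on the atom it started on.

Gas phase, electronic energies, barriers from the reactant at its lowest located minimum; the geometries come from B3LYP-D3(BJ)/def2-SVP. At B3LYP-D3(BJ)/def2-SVP this step's barrier is 11.7 kcal/mol, at B3LYP-D3(BJ)/def2-TZVP 11.1 kcal/mol: a move by -0.6 kcal/mol. Eight of ten of the 39 steps of its class computed alike show a move between -1.1 kcal/mol and -0.5 kcal/mol, with a median of -0.7 kcal/mol: this step lies inside that span. In eight of ten or more of these steps the class's median, added to the barrier at B3LYP-D3(BJ)/def2-SVP, gave the barrier at B3LYP-D3(BJ)/def2-TZVP to within 0.4 kcal/mol: on a next step of the class computed alike allow for that much. This step's own sum, 11.0 kcal/mol, misses its barrier at B3LYP-D3(BJ)/def2-TZVP by 0.1 kcal/mol: within the allowance; taken as it is, the barrier at B3LYP-D3(BJ)/def2-SVP misses that at B3LYP-D3(BJ)/def2-TZVP by 0.6 kcal/mol; this step is one of the 39 steps counted.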